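`CC[N+:4](=[CH2:8])[O-:5].N#CC[CH:2]=[CH2:6]>>CC[N:4]1[CH2:8][C@@H:2](CC#N)[CH2:6][O:5]1`

`COC(=O)C[N+:4](=[CH2:8])[O-:5].N#CC[CH:2]=[CH2:6]>>COC(=O)C[N:4]1[CH2:8][C@@H:2](CC#N)[CH2:6][O:5]1`

Each of the two reactions drawn here, read from left to right, is a 1,3-dipolar cycloaddition of a nitrone to an alkene.

The single change between the two structures lies in the group on N4 of the nitrone: the ethyl member carries an ethyl group there, and the (methoxycarbonyl)methyl member carries a methylene that bears an ester group in place of the terminal methyl of the ethyl group. In both members the nitrone has a formal positive charge on N4, a formal negative charge on O5 and a double bond from N4 to the methylene carbon C8. The alkene partner is the same molecule in both reactions: C2 bears a cyanomethyl group and is double-bonded to the methylene carbon C6. Two new bonds form, C8-C2 and O5-C6. C8-N4 drops to a single bond, C2-C6 drops to a single bond, and no bond breaks. The varied group thus sits on N4, the middle atom of the nitrone. No new bond stands on N4 itself; its two neighbours, C8 and O5, each take one. Each product is a neutral saturated ring of five atoms, running N4, C8, C2, C6, O5, with O5 bonded to N4. The cyanomethyl group stands on C2, and N4 bears the ethyl group in the product of the ethyl member and the (methoxycarbonyl)methyl group in that of the (methoxycarbonyl)methyl member.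

The two barriers have one kind of zero: the separated molecules; all barriers here are electronic energies from one level, B3LYP-D3(BJ)/def2-SVP; at 1.0 kcal/mol or less a gap counts as too close to call; the geometries come from the gas phase for both media. The ethyl member's barrier stands at 6.7 kcal/mol and the (methoxycarbonyl)methyl member's at 3.5 kcal/mol in the gas phase; the (methoxycarbonyl)methyl member's is the lower by 3.2 kcal/mol. The barriers in a conductor-like polarizable continuum model of toluene are 8.6 kcal/mol for the ethyl member and 6.7 kcal/mol for the (methoxycarbonyl)methyl member: the (methoxycarbonyl)methyl member has the lower one, by 1.9 kcal/mol. From the gas phase to the conductor-like model of toluene the ethyl member's barrier moves by +1.9 kcal/mol and the (methoxycarbonyl)methyl member's by +3.2 kcal/mol; the (methoxycarbonyl)methyl member's barrier less the ethyl member's makes a gap of -3.2 kcal/mol before the change and of -1.9 kcal/mol after, a move of 1.3 kcal/mol. Over 161 counted pairs, made of 208 reactions of this class, a single barrier moves by a median of 1.5 kcal/mol, the gap of a pair by a median of 0.2 kcal/mol, signs left aside; eight of ten gaps keep within 0.5 kcal/mol; the order that is called in the gas phase, in 97 pairs, stands in the conductor-like model of toluene in 87, is turned round in none and is too close to call in 10; the count holds this pair too. With a further pair of the class in view, the estimate of the gap in the conductor-like model of toluene is the gap in the gas phase, to within 0.5 kcal/mol in eight cases of ten; against a gap's 0.2 kcal/mol, a barrier's own median move is 1.5 kcal/mol: twice as much or more; none of these numbers says how accurate the continuum model is. This pair's gap moves by 1.3 kcal/mol, beyond the 0.5 kcal/mol that eight of ten keep; the order of the two holds, with the (methoxycarbonyl)methyl member the lower in the gas phase as in the conductor-like model of toluene.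

How often such an estimate holds was counted on some computed cases of the class; for further cases it may hold less often.

On the same geometries the more reliable ωB97M-V/def2-TZVP gives gas-phase barriers of 12.0 kcal/mol for the ethyl member and 10.5 kcal/mol for the (methoxycarbonyl)methyl member. In toluene, by the same solvent shifts as above, they become 13.9 kcal/mol for the ethyl member and 13.7 kcal/mol for the (methoxycarbonyl)methyl member, so there the two barriers are too close to rank.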